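Student: In `N#C[C:1]#[C:2][CH2:4][B:7]1OCCO1.C1CC1[CH:3]=[O:9]>>N#C[C:1](=[C:2]=[CH2:4])[C@H:3](C1CC1)[O:9][B:7]1OCCO1`, which bonds have to be made, which have to be broken, and what is each molecule on the two sides?

Tutor: Two bonds have to be made, C1-C3 and B7-O9, and one has to be broken, C4-B7. As drawn, from left to right, this step is a propargylboration of an aldehyde, in which the far end of the triple bond takes the carbonyl carbon over a ring of six. Two molecules stand on the left. One, `N#C[C:1]#[C:2][CH2:4][B:7]1OCCO1`, is a boronic ester, and its boron is part of a five-membered ring closed by two oxygens and two carbons. Outside that ring, B7 carries the methylene carbon C4, and C4 is joined to the alkyne carbon C2. C2 and C1 are the two ends of the triple bond, and C1 bears a cyano group. The other molecule, `[O:9]=[CH:3]C1CC1`, is cyclopropanecarbaldehyde: C3 is its carbonyl carbon, O9 is its carbonyl oxygen, and C3 bears a cyclopropyl group and a hydrogen. One molecule stands on the right, `[CH2:4]=[C:2]=[C:1](C#N)[C@@H:3]([O:9][B:7]1OCCO1)C1CC1`, in which C3 links the cyano-bearing C1 to O9, and O9 carries the boron ring. In this molecule C2-C4 rises to a double bond. C1-C2 drops from a triple to a double bond, and C1, C2 and C4 make up an allene with C2 at its centre. O9-C3 drops to a single bond. C3 is a stereocentre in the product, drawn in one configuration.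

A reaction energy here is the product side's energy less the reactant side's, taken between the separate, relaxed molecules of the two sides; in this class two molecules become one; geometries, harmonic frequencies and energies are all computed at B3LYP-D3(BJ)/def2-SVP in the gas phase; each species counts as an ideal gas at 1 atm, 298.15 K; what is called the entropy term is minus the temperature times the change of entropy: plus where entropy is lost, minus where it is gained. This step's reaction energy is -37.4 kcal/mol in electronic energy and -21.0 kcal/mol in free energy: a correction of +16.4 kcal/mol. The entropy term alone comes to +14.2 kcal/mol: the product is one molecule where two moved and turned freely, and that motion is now vibration; the remaining +2.2 kcal/mol of the correction comes from zero-point energy and thermal enthalpy. Leaving the class aside and counting all 30,148 computed steps in which two molecules become one, none larger than 28 non-hydrogen atoms, +18.1 kcal/mol is the median correction, and from +16.0 kcal/mol to +19.8 kcal/mol lie four in five; without a class to go by, the rule by the count of molecules gives the estimate: the electronic reaction energy plus 18.1 kcal/mol, with a margin of 2.1 kcal/mol. The margin is too narrow for some kinds of joining, though, whose correction is only about 15 kcal/mol. Counting this class alone, 48 steps give a median correction of +16.4 kcal/mol, four in five between +14.9 kcal/mol and +17.6 kcal/mol; the step told here stands inside that range. With the class known, add 16.4 kcal/mol to a further step's electronic reaction energy to get the one in free energy, with a margin of 1.5 kcal/mol (how far that range reaches from its median: at least four in five of the counted steps stay within that margin); it is the correction's spread that the margin measures: how accurate the reaction energy is at this level is another matter. The rule by the count of molecules, worked on this step, gives -19.3 kcal/mol where the calculation has -21.0 kcal/mol: 1.7 kcal/mol apart, inside that rule's margin of 2.1 kcal/mol. With the class's median, -37.4 kcal/mol plus 16.4 kcal/mol, the estimate for this step, -21.0 kcal/mol, meets the computed value to the tenth; the nearer estimate is the class's.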